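`COC(=O)[C:5]1=[C:6](c2ccccc2)[CH2:4][O:7][C:2](=O)[CH2:8]1>>COC(=O)[C:5]([C:6](c1ccccc1)=[CH2:4])=[CH2:8].O=[C:2]=[O:7]`

`O=C[C:5]1=[C:6](c2ccccc2)[CH2:4][O:7][C:2](=O)[CH2:8]1>>O=C[C:5]([C:6](c1ccccc1)=[CH2:4])=[CH2:8].O=[C:2]=[O:7]`

One class holds both reactions shown: taken from left to right as drawn, either one is a retro-hetero-Diels-Alder loss of carbon dioxide from a 3,6-dihydro-2-pyranone to a diene.

The methoxycarbonyl member and the formyl member share one skeleton. On the left-hand side of each stands a single molecule, a six-membered ring running C5, C6, C4, O7, C2, C8 and back to C5, with a phenyl group on C6 and a carbonyl oxygen on C2. On the right-hand side of each stand two molecules: carbon dioxide, built from C2, O7 and that carbonyl oxygen, and an open chain of four carbons, C8, C5, C6 and C4, with a methylene group at each end.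

The bond changes are the same in both reactions. Two ring bonds break, C8-C2 and C4-O7, and the ring is gone. C8-C5, C6-C4 and O7-C2 are each drawn single on the left-hand side and double on the right-hand side. C5-C6 is drawn double on the left-hand side and single on the right-hand side.

The one group that differs between the two reactions stands on C5: a methoxycarbonyl group in the methoxycarbonyl member, a formyl group in the formyl member. On both sides it is bonded directly to C5, an atom whose bonds change. On the left-hand side C5 is a carbon of the ring's double bond; on the right-hand side it is an inner carbon of the diene.

A difference of 1.0 kcal/mol or less is too close to call; above that, the lower reaction energy is the more negative or less positive one; neither the level nor the medium changes: each number is a reaction energy at B3LYP-D3(BJ)/def2-SVP in the gas phase; one definition serves both members: right-hand side less left-hand side, taken between the separate, relaxed molecules of the two sides; the structures of reactants and products were optimised once, at B3LYP-D3(BJ)/def2-SVP, and their harmonic frequencies come from that level too; a molecule's zero-point-corrected energy takes in, beside the electronic energy, the energy that its harmonic vibrations keep at absolute zero.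

In electronic energy the methoxycarbonyl member shows a reaction energy of 4.0 kcal/mol, the formyl member one of 6.1 kcal/mol, so that the methoxycarbonyl member lies 2.1 kcal/mol lower.

In the zero-point-corrected energy, 0.5 kcal/mol is computed as the reaction energy of the methoxycarbonyl member, 2.5 kcal/mol as that of the formyl member, so that the methoxycarbonyl member lies 2.0 kcal/mol lower.

The formyl member's reaction energy less the methoxycarbonyl member's equals the energy of an exchange on paper, in which the formyl member's reaction runs forwards and the methoxycarbonyl member's backwards.

From electronic energy to the zero-point-corrected energy, -3.5 kcal/mol is the shift of the methoxycarbonyl member's reaction energy and -3.6 kcal/mol that of the formyl member's; the difference reads +2.1 kcal/mol in electronic energy and +2.0 kcal/mol in the zero-point-corrected energy and so changes by 0.1 kcal/mol.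

Within the class (300 counted pairs from 247 reactions), 0.1 kcal/mol is the median size of a difference's change, 3.7 kcal/mol that of a reaction energy's shift; in eight pairs out of ten the change is 0.3 kcal/mol or less; 215 pairs can be ranked in electronic energy, and in the zero-point-corrected energy the ranking is unchanged in 206, reversed in none and lost, as too close, in 9; this pair is part of that count.

In the case of one more pair from this class, take the difference as it stands in electronic energy and use that value in the zero-point-corrected energy: eight pairs out of ten stay within 0.3 kcal/mol; the lower member stays the lower in 206 of 215 pairs that can be ranked; one reaction energy alone shifts by 3.7 kcal/mol in the median, at least double the 0.1 kcal/mol of a difference; the accuracy of the harmonic treatment is not what these counts test.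

For this pair the rule is off by 0.1 kcal/mol, a miss within the 0.3 kcal/mol that covers eight pairs in ten; the ranking is the same both times: the methoxycarbonyl member lies lower in electronic energy and in the zero-point-corrected energy.

How often such an estimate holds was counted on some computed cases of the class; for further cases it may hold less often.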